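Start with the drawing. `CS(=O)(=O)[N:9]=[N+:3]=[N-:5].CC(C)(C)[C:6]#[CH:2]>>CC(C)(C)[c:6]1[n:5][n:3][n:9](S(C)(=O)=O)[cH:2]1` Left of the arrow stands an azide, a chain of three nitrogens: N9, N3 and N5. N9 carries the methylsulfonyl group, through a bond to sulfur. N3 sits in the middle with the formal positive charge. N5 is the outer end, with the formal negative charge and no substituent. The second partner is an alkyne. C2-C6 is its triple bond. C6 carries the tert-butyl group, and C2 is the terminal carbon with its one hydrogen. Right of the arrow, a five-membered ring holds all three nitrogens and both alkyne carbons. The methylsulfonyl group stays on N9 and the tert-butyl group stays on C6. I read the connections off that ring. N3 stays between N9 and N5. N9 is joined to C2, and N5 is joined to C6. Neither link exists on the left. So two bonds must form: N9-C2 and N5-C6. I settle that and move on.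

As drawn, from left to right, this step is a 1,3-dipolar cycloaddition of an azide to an alkyne.

Two things stay open for me: where the transition state lies, and how the two new bonds share the path. I need a scale before I walk it. Here the level is B3LYP-D3(BJ)/def2-SVP in the gas phase, energies are told in electronic energy and a barrier is measured from the complex of the two partners, save where something else is named. For the bonds I need one too. Charges are IAO charges and bond orders are Wiberg bond orders in the IAO basis.

I walk the path from the reactant end. The atoms to watch are N9 and C2, then N5 and C6. 1% into the stretch of the path in which the bonds change, the electronic energy at B3LYP-D3(BJ)/def2-SVP in the gas phase stands at 15.5 kcal/mol above the complex of the two partners; N9-C2 is 2.46 Å long (bond order 0.07), N5-C6 is 2.55 Å long (0.07).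

I commit to that point and move along. Where does the transition state lie? The transition state comes at 28% of the stretch of the path in which the bonds change. How high is it? The calculation gives a barrier of 21.7 kcal/mol in electronic energy above the complex of the two partners at B3LYP-D3(BJ)/def2-SVP in the gas phase. Right beside it stands a barrier of 24.3 kcal/mol in electronic energy above the complex of the two partners at ωB97M-V/def2-TZVP//B3LYP-D3(BJ)/def2-SVP in the gas phase.

How far have the new bonds come at that point? The two forming bonds have made 22% of their change in bond order at the transition state, on average: by that measure (under 40% early, over 60% late) it is early; where it lies on the way, in per cent of the stretch, is another measure. Which of N9-C2 and N5-C6 stands ahead at the transition state? At the transition state, N9-C2 and N5-C6 are about equally far along. And over the stretch as a whole, do N9-C2 and N5-C6 change together or one after the other? Along the path N9-C2 and N5-C6 change together.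

I note that and go on. The bonds to read now are N9-C2 and N5-C6 once more. 48% into the stretch of the path in which the bonds change, the electronic energy at B3LYP-D3(BJ)/def2-SVP in the gas phase stands at 15.5 kcal/mol above the complex of the two partners; N9-C2 is 1.97 Å long (bond order 0.55), N5-C6 is 1.98 Å long (0.58). The path goes on beyond the point at 48% of that stretch: the energy there is still 76.3 kcal/mol above the minimum at the product end of the path. The step carries a -60.8 kcal/mol reaction energy in electronic energy between the minima at the two ends of the path at B3LYP-D3(BJ)/def2-SVP in the gas phase.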